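`[Cl:4][C:2][Cl:1].CC(C)(c1c(F)c(F)c(F)c(F)c1F)[C:9]#[CH:8]`

Two bonds have to be made here, C2-C8 and C2-C9, and none is drawn as broken. The step is drawn as `[Cl:4][C:2][Cl:1].CC(C)(c1c(F)c(F)c(F)c(F)c1F)[C:9]#[CH:8]>>CC(C)(c1c(F)c(F)c(F)c(F)c1F)[C:9]1=[CH:8][C@:2]1([Cl:4])[Cl:1]`. On the left, C2 carries Cl1 and Cl4 and has no other bond. C8 and C9 are joined by a triple bond. C8 holds a hydrogen at the open end of the alkyne. C9 carries a quaternary carbon with two methyl groups and a benzene ring that bears five fluorine atoms.

The step drawn here, read from left to right, is an addition of a singlet carbene to an alkyne (a cyclopropene forms).

On the right, C2 is bonded to C8 and C9 and still carries Cl1 and Cl4. C8-C9 is drawn there as a double bond. C8 keeps its hydrogen, and C9 keeps the quaternary carbon with its methyl groups and its fluorinated ring. The product holds a three-membered ring. C2 is the atom common to the two new bonds.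

The drawing leaves three things open: where on the path the saddle point comes, how high it stands, and what the two new bonds look like once the stretch of change has been crossed. Barriers are counted from the complex of the two partners; unless something else is named they are given in electronic energy, in the gas phase, at B3LYP-D3(BJ)/def2-SVP. Charges are IAO charges and bond orders are Wiberg bond orders in the IAO basis. The path has a single stage.

Where along the stretch in which the bonds change does the transition state lie? The transition state lies at 33% of the stretch of the path in which the bonds change. Judged by how far the bond changes have come, the transition state is early. The atoms to watch at that point are C2, C8 and C9. 33% into the stretch of the path in which the bonds change, the electronic energy at B3LYP-D3(BJ)/def2-SVP in the gas phase stands at 3.2 kcal/mol above the complex of the two partners; C2-C8 is 2.61 Å long (bond order 0.26), C2-C9 is 2.16 Å long (0.28).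

How high is the barrier to reach that transition state? The calculation gives a barrier of 3.2 kcal/mol in electronic energy above the complex of the two partners at B3LYP-D3(BJ)/def2-SVP in the gas phase. Beside it stands a barrier of 6.7 kcal/mol in electronic energy above the complex of the two partners at ωB97M-V/def2-TZVP//B3LYP-D3(BJ)/def2-SVP in the gas phase.

The same three atoms, C2, C8 and C9, are the ones to follow further along the path.

What lengths and bond orders do C2-C8 and C2-C9 reach at the limit of the stretch in which the bonds change? 100% into the stretch of the path in which the bonds change, the electronic energy at B3LYP-D3(BJ)/def2-SVP in the gas phase stands at 51.5 kcal/mol below the complex of the two partners; C2-C8 is 1.66 Å long (bond order 0.92), C2-C9 is 1.45 Å long (1.01). The point at 100% of that stretch is not the path's end: its energy stands 16.1 kcal/mol above the minimum at the product end of the path. The step comes out with a -67.6 kcal/mol reaction energy in electronic energy between the minima at the two ends of the path at B3LYP-D3(BJ)/def2-SVP in the gas phase.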